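`[N-:5]=[N+:6]=[O:4].C1CCC([C:9]2=[CH:1]CCC2)C1`

The alkene here sits in a cyclopentene ring. One of its two carbons, C9, carries a cyclopentyl group, and the other, C1, carries a single hydrogen. The partner is a linear three-atom molecule with O4 at one end, N5 at the other and N6 in the middle. The step as drawn is `[N-:5]=[N+:6]=[O:4].C1CCC([C:9]2=[CH:1]CCC2)C1>>C1CCC([C@@:9]23CCC[C@@H:1]2[O:4][N:6]=[N:5]3)C1`.

As drawn, from left to right, this step is a 1,3-dipolar cycloaddition of nitrous oxide to an alkene.

O4-C1 forms at the carbon with the hydrogen, and N5-C9 forms at the carbon with the cyclopentyl group. C1-C9 drops to a single bond, and so does O4-N6. The product has a new five-membered ring of C1, C9, N5, N6 and O4, fused to the old cyclopentane ring.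

The saddle point and the minima on both sides were optimised at B3LYP-D3(BJ)/def2-SVP. At the saddle point, the reacting atoms form a ring of five atoms. How high is the barrier, what is the reaction energy, and how far do those numbers differ from level to level?

What follows is electronic energy at B3LYP-D3(BJ)/def2-SVP in the gas phase, with each barrier counted from the separated molecules, wherever nothing else is named. The climb to the saddle point comes out as a 20.8 kcal/mol barrier in electronic energy above the separated molecules at B3LYP-D3(BJ)/def2-SVP in the gas phase. For the step as a whole, the calculation has a reaction energy of -13.2 kcal/mol in electronic energy between the separate, relaxed molecules of the two sides at B3LYP-D3(BJ)/def2-SVP in the gas phase.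

Now the single points, taken one level at a time, starting with the level closest by name. Its climb is a 27.9 kcal/mol barrier in electronic energy above the separated molecules at B3LYP/def2-SVP//B3LYP-D3(BJ)/def2-SVP in the gas phase. Over the whole step it has a reaction energy of -5.8 kcal/mol in electronic energy between the separate, relaxed molecules of the two sides at B3LYP/def2-SVP//B3LYP-D3(BJ)/def2-SVP in the gas phase. Set against B3LYP-D3(BJ)/def2-SVP, B3LYP/def2-SVP//B3LYP-D3(BJ)/def2-SVP raises the barrier, counted from the separated molecules, by 7.1 kcal/mol; both barriers are in electronic energy in the gas phase.

Next, the functional stays and the basis set changes. This single point has a 24.3 kcal/mol barrier in electronic energy above the separated molecules at B3LYP-D3(BJ)/def2-TZVP//B3LYP-D3(BJ)/def2-SVP in the gas phase. For the whole step it gives a reaction energy of -8.9 kcal/mol in electronic energy between the separate, relaxed molecules of the two sides at B3LYP-D3(BJ)/def2-TZVP//B3LYP-D3(BJ)/def2-SVP in the gas phase. Set against B3LYP-D3(BJ)/def2-SVP, B3LYP-D3(BJ)/def2-TZVP//B3LYP-D3(BJ)/def2-SVP raises the barrier, counted from the separated molecules, by 3.5 kcal/mol; both barriers are in electronic energy in the gas phase.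

Then the basis set of the optimisation returns with a new functional. Here the climb is a 21.6 kcal/mol barrier in electronic energy above the separated molecules at PBE0-D3(BJ)/def2-SVP//B3LYP-D3(BJ)/def2-SVP in the gas phase. The whole step comes to a reaction energy of -17.7 kcal/mol in electronic energy between the separate, relaxed molecules of the two sides at PBE0-D3(BJ)/def2-SVP//B3LYP-D3(BJ)/def2-SVP in the gas phase. Set against B3LYP-D3(BJ)/def2-SVP, PBE0-D3(BJ)/def2-SVP//B3LYP-D3(BJ)/def2-SVP moves the barrier, counted from the separated molecules, by 0.8 kcal/mol: the two values count as about the same; both barriers are in electronic energy in the gas phase.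

Another functional on that basis set brings a 25.5 kcal/mol barrier in electronic energy above the separated molecules at ωB97X-D/def2-SVP//B3LYP-D3(BJ)/def2-SVP in the gas phase. Its figure for the whole step is a reaction energy of -17.6 kcal/mol in electronic energy between the separate, relaxed molecules of the two sides at ωB97X-D/def2-SVP//B3LYP-D3(BJ)/def2-SVP in the gas phase. Set against B3LYP-D3(BJ)/def2-SVP, ωB97X-D/def2-SVP//B3LYP-D3(BJ)/def2-SVP raises the barrier, counted from the separated molecules, by 4.7 kcal/mol; both barriers are in electronic energy in the gas phase.

The last level changes both functional and basis set, and its climb is a 26.3 kcal/mol barrier in electronic energy above the separated molecules at ωB97M-V/def2-TZVP//B3LYP-D3(BJ)/def2-SVP in the gas phase. Across the whole step it has a reaction energy of -18.3 kcal/mol in electronic energy between the separate, relaxed molecules of the two sides at ωB97M-V/def2-TZVP//B3LYP-D3(BJ)/def2-SVP in the gas phase. Set against B3LYP-D3(BJ)/def2-SVP, ωB97M-V/def2-TZVP//B3LYP-D3(BJ)/def2-SVP raises the barrier, counted from the separated molecules, by 5.5 kcal/mol; both barriers are in electronic energy in the gas phase.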